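A: Look first at the groups on the reacting atoms in `C1Cc2cc(OCCc3nc(oc3C)-c3ccccc3)ccc2[C@@H]1[CH:8]CC.[CH:5](=[CH2:3])C(=O)OC>>c12ccc(OCCc3nc(-c4ccccc4)oc3C)cc2CC[C@H]1[C@H:8](CC)[CH2:3][CH:5]C(=O)OC`. C8 carries one hydrogen, an ethyl group and a ring carbon. C3 is the bare methylene end of the alkene, and C5 bears the ester group.

B: Which bonds change?

A: C8-C3 forms, and C3-C5 becomes single. In the product the radical centre sits on C5, next to the ester group. As drawn, the step is an attack of a carbon radical on an alkene that carries an acceptor group.

B: What would one expect from the structures alone?

A: The forecaster reasoned that the radical at C8 was nucleophilic and that the acrylate was electron-poor. It expected this polar match to lower the barrier. The forecaster expected the ethyl chain and the ring to have to move aside at C8, and it reasoned that this would raise the barrier somewhat. It also expected a small free energy penalty on top of the electronic barrier. The forecaster thought the step clearly exothermic, and it expected an early transition state with the new bond long.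

B: How long is the forming bond at the transition state?

A: The computed structure has C8-C3 measuring 2.36 Å at the saddle point. The guess of 2.30 Å for C8-C3 proved 0.06 Å too short.

B: And the alkene bond?

A: For C3-C5 the calculation shows C3-C5 at 1.32 Å at the path's reactant end, a C3-C5 distance of 1.35 Å in the transition structure and a C3-C5 distance of 1.48 Å at the path's product end.

B: What is the barrier?

A: For the energies, barriers count from the complex of the two partners, in gas-phase free energy (1 atm, 298 K, low modes treated after Grimme). Behind both energies and geometries stands OrbMol v2, which is a neural network potential. The calculation finds a barrier of 5.8 kcal/mol. The blind forecast of 9.0 kcal/mol for the barrier turned out 3.2 kcal/mol too high. The barrier counts from one conformer and arrangement of the partners, and a lower one is not ruled out.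

B: And the energy of the product side?

A: The step has a -21.7 kcal/mol reaction energy between the minima at either end. The potential imitates ωB97M-V with def2-TZVPD.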